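How high is the barrier in a conformational step that makes and breaks no bond? The case is this sulfonyl piperidine: `CC(C)S(=O)(=O)[N:1]1[CH2:3][CH2:5][CH:2]([CH2:6]CCC(=O)c2ncco2)[CH2:7][CH2:4]1`. The moving part is the ring C3-C5-C2-C7-C4-N1, closed by the bond between N1 and C3. N1 carries an isopropylsulfonyl group, and C2 carries a chain that begins at C6 and runs to a ketone joined to an oxazole ring. The step is a piperidine ring leaving its chair. In the chair, C6 on C2 is equatorial. Behind the energies and coordinates stands OrbMol v2, which is a neural network potential.

The forecaster began from the saturated carbocycle of the same ring size and took that ring's familiar cost of leaving the chair as the baseline. The strongly electron-withdrawing sulfonyl group was judged to leave the ring nitrogen flatter than an ordinary amine nitrogen, with softer torsions around it than around a carbon atom. Passage through the eclipsed, half-chair-like region therefore seemed likely to cost somewhat less, and the twist-boat seemed likely to sit slightly lower as well. The isopropyl group was not thought to clash much, since it could rotate and the nitrogen could adjust its shape. The substituent at C2 was allowed only a small penalty, given the pseudo-equatorial site open to it in the twist-boat. The long chain with its ketone and oxazole was treated as a spectator far from the moving part, though it might fold slightly in the gas phase and make small stabilising contacts. The forecast thus settled on a barrier a little below the carbocyclic value.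

From the chair the ring goes over to a twist-boat. The total of the bond angles around N1 moves from about 350° through 360° in the transition structure to about 360°. The ring's puckering amplitude is 0.55 Å in the chair, 0.59 Å at the transition state and 0.77 Å in the twist-boat. Counting starts at the starting form, with gas-phase electronic energy. The path opens with a climb of 9.8 kcal/mol to the saddle point. A single starting conformer lies behind the barrier. The second minimum sits 4.6 kcal/mol above the first. The profile also holds a barrier of 5.2 kcal/mol for the way back. The potential stands in for ωB97M-V in def2-TZVPD. The forecast can now be set against these energies. The forecast of 9.6 kcal/mol for the barrier was 0.2 kcal/mol too low. The guess of 5.0 kcal/mol for the end minus the start ended up 0.4 kcal/mol too high. This is the first leg of a ring inversion; the way on to the other chair was not computed.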